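Let us put the two structures on the board, `[CH2:1]=[CH:5][C:4](=[CH2:8])Cl` and `[CH2:7]=[C:9]1CCOC1=O`, and begin where the forecaster began. The forecaster thought of a cycloaddition in one step, closing a cyclohexene with a spiro centre at C9. We can read the bookkeeping off the drawing ourselves. C1-C9 forms and C8-C7 forms. C5-C4 rises to a double bond. C1-C5, C4-C8 and C9-C7 each drop to a single bond. To fix the names, partner A is `[CH2:1]=[CH:5][C:4](=[CH2:8])Cl`, which bears C1, C4, C5 and C8, and partner B is `[CH2:7]=[C:9]1CCOC1=O`, which bears C7 and C9.

Next comes the way the forecaster weighed the two new bonds against each other. The forecaster reasoned that the lactone carbonyl polarises the exocyclic alkene and leaves the methylene carbon C7 as its electron-poor end. It reasoned that C9 is shielded by the carbonyl and by the ring that makes it quaternary in the product. On the other molecule, the forecaster argued that the chlorine on C4 donates weakly toward the neighbouring terminus C8, so that C8 should be the more nucleophilic end. The forecaster concluded that the matched ends C8 and C7 would come closest at the transition state, and that C1-C9 would stay long.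

For the height of the climb, the forecaster judged that the exo arrangement should place the barrier a little above that of an ordinary cycloaddition with an activated alkene. It thought that chlorine acts as a mild deactivator and would push the barrier up slightly.

For the place of the saddle point, the forecaster reasoned from bonds that would still be long and from a diene that would only begin to give up its planarity. It reasoned also that the alkene is activated and that the reaction should release much energy, so the transition state was expected to be early.

Now we turn to the optimised saddle point, where the reacting atoms form a ring of six atoms in the exo shape, with a single imaginary frequency of 455i cm-1. We start with geometry, at the spiro carbon. The structure has C1-C9 measuring 2.52 Å at the transition state. The forecast of 2.40 Å for C1-C9 was 0.12 Å too short, which counts as a hit. At the other junction, between the two methylene ends, we find C8-C7 measuring 2.07 Å. On that second distance, the forecast of 2.10 Å for C8-C7 was 0.03 Å too long, which counts as a hit.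

Lengths are one ruler, and bond orders are another, so we need a convention here: the charges are IAO charges and the bond orders are of Wiberg's kind, in the IAO basis, at B3LYP-D3(BJ)/def2-SVP. With that ruler, C1-C9 stands at 25% of its change in bond order at the transition state, and C8-C7 stands at 46% of its change in bond order. For the pair, on average the two forming bonds stand at 35% of their change in bond order. As to where along the path the saddle point lies, the blind forecast that the transition state would be early holds: the saddle point is early.

What remains on the board is the energy, and before any value we write down how it is counted: the level is ωB97M-V/def2-TZVP//B3LYP-D3(BJ)/def2-SVP in the gas phase and the energies are given in electronic energy with zero-point energy, unless something else is named; a barrier is counted from the separated molecules. A look at the cost of bending each molecule into shape comes next, and there the electronic distortion energy of partner A at B3LYP-D3(BJ)/def2-SVP in the gas phase, 18.2 kcal/mol, is larger than that of partner B, 10.3 kcal/mol. Against that cost stands an electronic interaction energy of -18.4 kcal/mol between the two distorted partners at the transition state at B3LYP-D3(BJ)/def2-SVP in the gas phase. The product side lies at a reaction energy of -43.9 kcal/mol in electronic energy with zero-point energy between the separate, relaxed molecules of the two sides at ωB97M-V/def2-TZVP//B3LYP-D3(BJ)/def2-SVP in the gas phase. For the climb itself the calculation gives an 18.7 kcal/mol barrier in electronic energy with zero-point energy above the separated molecules at ωB97M-V/def2-TZVP//B3LYP-D3(BJ)/def2-SVP in the gas phase. The blind forecast of 20.0 kcal/mol for the barrier in electronic energy with zero-point energy above the separated molecules at ωB97M-V/def2-TZVP//B3LYP-D3(BJ)/def2-SVP in the gas phase was 1.3 kcal/mol too high, which counts as a hit.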